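`Cl[C:1]#[N+:4][O-:6].COC(=O)[C:8]#[C:3]c1ccccc1`

What breaks when C1-C3 and O6-C8 are made in `Cl[C:1]#[N+:4][O-:6].COC(=O)[C:8]#[C:3]c1ccccc1>>COC(=O)[c:8]1[o:6][n:4][c:1](Cl)[c:3]1-c1ccccc1`, and what barrier does this step carry?

The step drawn here, read from left to right, is a 1,3-dipolar cycloaddition of a nitrile oxide to an alkyne.

Start with the two molecules. `[O-:6][N+:4]#[C:1]Cl` is the nitrile oxide: a chain of chlorine, C1, N4 and O6, with C1 joined to N4 by a triple bond, a formal positive charge on N4 and a formal negative charge on O6. `COC(=O)[C:8]#[C:3]c1ccccc1` is the alkyne: C3 and C8 share a triple bond, C8 bears the methyl ester group through its carbonyl carbon, and C3 bears a phenyl group. Neither alkyne carbon carries a hydrogen. The ends of the nitrile oxide meet the alkyne in one particular way: C1 bonds to C3, the carbon with the phenyl group, and O6 bonds to C8, the carbon with the ester group. No bond breaks as drawn. C3-C8, triple in the alkyne, is a double bond in a drawing of the product with alternating bonds, and C1-N4, triple in the nitrile oxide, is a double bond in that drawing as well. The formal charges on N4 and O6 are absent from `COC(=O)[c:8]1[o:6][n:4][c:1](Cl)[c:3]1-c1ccccc1`, whose five-membered ring consists of O6, N4, C1, C3 and C8. At the saddle point the reacting atoms form a ring of five atoms.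

Nothing was optimised in a solvent model: the gas-phase geometries are kept, and the energy in such a model is computed on them as they are; the zero of every barrier is the separated molecules; all barriers rest on electronic energies from B3LYP-D3(BJ)/def2-SVP. From the gas phase to a conductor-like polarizable continuum model of acetonitrile this step's barrier goes from 6.7 kcal/mol to 8.5 kcal/mol: a change of +1.8 kcal/mol. Taking the 285 counted steps of the class together, the same change of medium shifts the barrier by +2.0 kcal/mol in the median, and by +1.1 kcal/mol to +2.9 kcal/mol in eight of ten; this step belongs to those counted and lies within that span. Turning to a further step of this class, add 2.0 kcal/mol to its barrier in the gas phase to estimate the one in the conductor-like model of acetonitrile, plus or minus 0.9 kcal/mol, the span's greatest distance from the median; that margin is on the change of medium alone. Carried out on this step, the rule gives 6.7 kcal/mol plus 2.0 kcal/mol, that is 8.7 kcal/mol; the calculation in the conductor-like model of acetonitrile gives 8.5 kcal/mol, a distance of 0.2 kcal/mol, inside the margin; without the 2.0 kcal/mol of the rule the gap is 1.8 kcal/mol.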